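Here is the step, and you begin with the groups on its reacting atoms: `C[C:3]1(C)[C:4](=O)[O:8][C@@H:9]1c1ccoc1>>C[C:3](C)=[CH:9]c1ccoc1.O=[C:4]=[O:8]`. The step drawn here, read from left to right, is a loss of carbon dioxide from a beta-lactone ([2+2] cycloreversion to an alkene).

What sits on C3? Two methyl groups, and its two remaining bonds run to C4 and C9. What sits on C9? One hydrogen and a furan ring, attached through a furan carbon that has no bond to the furan oxygen. C9 also carries O8, and the left-hand structure draws it with a defined configuration. And C4? It is the carbonyl carbon, with a double bond to its own oxygen and a single bond to O8. The atoms C3, C4, O8 and C9 make up a four-membered ring.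

What do you find on the right? Two separate molecules. One is `C[C:3](C)=[CH:9]c1ccoc1`, an alkene with two methyl groups at its C3 end and a hydrogen and the furan ring at its C9 end. The other is `O=[C:4]=[O:8]`, carbon dioxide, built from C4, O8 and the carbonyl oxygen.

Which bonds are gone? C3-C4 breaks, and C9-O8 breaks. Which are new? Between atoms that were apart, none. C3-C9 rises to a double bond, and O8-C4 rises to a double bond.

Reaction energies are differences between the separate, relaxed molecules of the two sides; the comparison is of electronic energies in the gas phase; both levels are run on one set of geometries, from B3LYP-D3(BJ)/def2-SVP. For this step the calculation gives a reaction energy of -11.6 kcal/mol at B3LYP-D3(BJ)/def2-SVP and of -9.3 kcal/mol at ωB97M-V/def2-TZVP, a shift of +2.3 kcal/mol. In this class, with 172 steps counted, the median shift is +1.2 kcal/mol, with eight of ten between +0.3 kcal/mol and +1.7 kcal/mol; among those counted, this step lies over that span. For a further step of this class, add 1.2 kcal/mol to the value at B3LYP-D3(BJ)/def2-SVP, and the result estimates its reaction energy at ωB97M-V/def2-TZVP, give or take 0.9 kcal/mol (how far the span above reaches from its median); that margin is on the change of level alone. Worked on this step, -11.6 kcal/mol plus 1.2 kcal/mol makes -10.4 kcal/mol, where ωB97M-V/def2-TZVP gives -9.3 kcal/mol, 1.1 kcal/mol away, outside the margin.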